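Which bonds have to be made and broken in `C[S@@:2](=[O:3])[C:4](C)(C)[CH2:1]CC(F)F>>C[S:2][OH:3].C[C:4](C)=[CH:1]CC(F)F`? The step drawn here, read from left to right, is a sulfoxide syn elimination. You need H1-O3 as the new bond, and you lose H1-C1 and C4-S2. What stands on the left? A single molecule, `C[S@@:2](=[O:3])[C:4](C)(C)[CH2:1]CC(F)F`. Its sulfur, S2, carries a methyl group, C4, and O3 through a double bond, and it is drawn as a stereocentre. C4 holds two methyl groups besides S2 and C1. C1 is a methylene carbon: it holds H1, one further hydrogen, and a chain of one more methylene group ending in a difluoromethyl group. And what stands on the right? You count two separate molecules. One is `C[S:2][OH:3]`, where S2 holds a methyl group and O3, and O3 holds the former H1. H1 passes from C1 to O3, and the sulfur-oxygen link, double on the left, is drawn single here. The other is the alkene `C[C:4](C)=[CH:1]CC(F)F`, where C1-C4 rises to a double bond. In that alkene, C4 holds its two methyl groups, and C1 holds its one hydrogen and the difluorinated chain.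
Reaction energies are differences between the separate, relaxed molecules of the two sides; one set of geometries, optimised at B3LYP-D3(BJ)/def2-SVP, serves both levels; electronic energies in the gas phase are used throughout. This step's reaction energy reads 10.8 kcal/mol at B3LYP-D3(BJ)/def2-SVP and 15.0 kcal/mol at B3LYP-D3(BJ)/def2-TZVP; that is a shift of +4.2 kcal/mol. For this class (121 counted steps), the median shift is +4.7 kcal/mol, with eight of ten between +2.9 kcal/mol and +6.1 kcal/mol; this step, one of those counted, lies inside that span. Given a further step of the class, the estimate of the reaction energy at B3LYP-D3(BJ)/def2-TZVP is the value at B3LYP-D3(BJ)/def2-SVP plus 4.7 kcal/mol, allowing 1.8 kcal/mol, as far as that span reaches from the median; the margin is on the shift between the two levels alone, not on how accurate either level is. Applied to this step, the rule turns 10.8 kcal/mol into 15.5 kcal/mol (plus 4.7 kcal/mol); the calculation at B3LYP-D3(BJ)/def2-TZVP has 15.0 kcal/mol, a gap of 0.5 kcal/mol, inside the margin; without the median shift the two values lie 4.2 kcal/mol apart.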